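`CC(C)/[CH:4]=[S+:3]/[O-:5].Fc1c(F)c(F)c([C:6]#[CH:9])c(F)c1F`

Two new bonds form, C4-C6 and O5-C9, each joining an end of the three-atom chain C4, S3, O5 to one carbon of a triple bond, and in the same step C4-S3 drops to a single bond and C6-C9 drops to a double bond. The whole change, with labels on the reacting atoms, is `CC(C)/[CH:4]=[S+:3]/[O-:5].Fc1c(F)c(F)c([C:6]#[CH:9])c(F)c1F>>CC(C)[C@H:4]1[S:3][O:5][CH:9]=[C:6]1c1c(F)c(F)c(F)c(F)c1F`. At the transition state the reacting atoms form a ring of five atoms. One partner is `CC(C)/[CH:4]=[S+:3]/[O-:5]`. In this molecule C4 carries one hydrogen and an isopropyl group and is doubly bonded to S3. S3 is drawn with a positive formal charge and carries O5, which is drawn with a negative formal charge. Across the carbon-sulfur double bond, the isopropyl group stands trans to O5. The other partner is `Fc1c(F)c(F)c([C:6]#[CH:9])c(F)c1F`, a molecule with one carbon-carbon triple bond. C6 carries a pentafluorophenyl group, a six-membered aromatic carbon ring with fluorine on each of its five remaining positions, and C9 carries one hydrogen. The product, `CC(C)[C@H:4]1[S:3][O:5][CH:9]=[C:6]1c1c(F)c(F)c(F)c(F)c1F`, contains every atom of both partners in one molecule. Its five-membered ring runs C4, S3, O5, C9, C6 and back to C4, with sulfur and oxygen as ring neighbours, and it carries no formal charges. The isopropyl group stays on C4, which also keeps its hydrogen. C4 is now a ring carbon with four different neighbours and is drawn as a stereocentre of one configuration. The pentafluorophenyl group stays on C6, and the hydrogen stays on C9, the ring carbon bonded to O5. The isopropyl and pentafluorophenyl groups therefore stand on neighbouring ring atoms, C4 and C6. A card of this reaction's class is counted over 49 reactions that we have computed ourselves, each with a path that joins its two ends; each is, as drawn, a 1,3-dipolar cycloaddition of a sulfine (a thiocarbonyl oxide) to an alkyne; all of them are computed here along the path that bonds the substituted carbon of the alkyne to the carbon end of the dipole, and vary in the group trans to the oxygen on the thiocarbonyl S-oxide's hydrogen-bearing carbon and in the group on the triple bond. A barrier counts from the separated molecules; all energies are electronic, at ωB97M-V/def2-TZVP//B3LYP-D3(BJ)/def2-SVP in the gas phase. The card's barriers have a median of 16.8 kcal/mol; eight of ten lie between 14.8 kcal/mol and 23.4 kcal/mol. The card's test on itself: each member is left out in turn and given the median of the others; the mean absolute error is 2.6 kcal/mol, and 53% of the estimates lie within two kcal/mol. Left out in its turn, this reaction is given 16.8 kcal/mol. The barrier from the calculation itself is 19.7 kcal/mol. Among the card's barriers this one lies inside the span that holds eight of ten. The estimate missed by 2.9 kcal/mol, too low; that is about as large as the card's mean error of 2.6 kcal/mol. At the saddle point, C4-C6 measures 2.29 Å to 2.43 Å in eight of ten of the card's reactions, 2.35 Å by the card's estimate and 2.41 Å in the calculation; O5-C9 measures 1.92 Å to 2.09 Å in eight of ten of the card's reactions, 2.02 Å by the card's estimate and 1.93 Å in the calculation. The saddle point is early, judged by how far the bond changes have come.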